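A: The forecaster thought at once of the carbonyl carbon in the five-membered ring.

B: Let me see the step before we go on.

A: As drawn it runs `C[C@H:7]1[CH:2]=[C:9](C2CCC2)[CH2:6][C:4]1=[O:8]>>C/[CH:7]=[CH:2]/[C:9](C1CCC1)=[CH2:6].[C-:4]#[O+:8]`. The step drawn here, read from left to right, is a cheletropic loss of carbon monoxide from a cyclic ketone to a diene.

B: What is joined to what on the left-hand side?

A: The ring holds five atoms: C7, C2, C9, C6 and C4. C4 carries O8 and is bonded to C6 and to C7. C7 bears the methyl group, C9 bears the cyclobutyl group, and C2 and C9 share the ring double bond.

B: Which bonds have to change?

A: C7-C4 and C6-C4 break. C7-C2 rises to a double bond, C9-C6 rises to a double bond, and C2-C9 drops to a single bond. C4 and O8 leave as carbon monoxide, and the open chain keeps C7, C2, C9 and C6 as the diene.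

B: What did the forecaster make of the cost of all that?

A: The forecaster reasoned that two carbon-carbon single bonds must weaken before the diene has formed and before the carbon-oxygen bond has tightened. It reasoned from this to a figure for the barrier.

B: And the geometry at the top of the climb?

A: Both breaking bonds should be stretched yet still partly bonded. The forecaster argued that C7 carries the methyl group and becomes the more substituted alkene carbon, so C7-C4 should end up longer than C6-C4.

B: What about the look of the saddle point as a whole?

A: The forecaster judged the transition state central, with both bonds partly broken and the diene partly formed.

B: Now the calculation. Which energies are we reading?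

A: What follows is electronic energy at ωB97M-V/def2-TZVP on geometries from B3LYP-D3(BJ)/def2-SVP in the gas phase wherever nothing else is named, with each barrier counted from the reactant at its lowest located minimum.

B: How high is the climb?

A: The calculation gives a 55.5 kcal/mol barrier in electronic energy above the reactant at its lowest located minimum at ωB97M-V/def2-TZVP//B3LYP-D3(BJ)/def2-SVP in the gas phase. The blind forecast of 48.0 kcal/mol for the barrier in electronic energy above the reactant at its lowest located minimum at ωB97M-V/def2-TZVP//B3LYP-D3(BJ)/def2-SVP in the gas phase lies 7.5 kcal/mol under the calculated value.

B: And the balance between the two sides of the arrow?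

A: The step carries a reaction energy in electronic energy between the separate, relaxed molecules of the two sides at ωB97M-V/def2-TZVP//B3LYP-D3(BJ)/def2-SVP in the gas phase that comes to 24.2 kcal/mol.

B: Does the path stop anywhere on the way?

A: The path runs in one stage.

B: Take the two breaking bonds one at a time.

A: The path runs from C7-C4 measuring 1.54 Å at the reactant end of the path to C7-C4 measuring 2.16 Å at the transition state. The forecast of 2.25 Å for C7-C4 is 0.09 Å longer than the calculated value and counts as a hit.

B: And its partner on the methylene side?

A: That one runs from C6-C4 measuring 1.53 Å at the reactant end of the path to C6-C4 measuring 2.08 Å at the transition state. The forecast of 2.15 Å for C6-C4 is 0.07 Å longer than the calculated value and counts as a hit.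

B: How do the two stand beside each other?

A: C7-C4 at the transition state, 2.16 Å, is longer than C6-C4, 2.08 Å.

B: Lengths are one measure. What do the electrons say?

A: By bond order is meant the Wiberg bond order in the IAO basis, by charge the IAO charge, at B3LYP-D3(BJ)/def2-SVP. The breaking bonds stand at a C7-C4 bond order of 0.38 at the transition state and a C6-C4 bond order of 0.43. Along the chain the optimised structure has a C7-C2 bond order of 1.41, a C9-C6 bond order of 1.37 and a C2-C9 bond order of 1.39. The departing fragment shows a C4-O8 bond order of 2.23.

B: What happens on the carbon that leaves?

A: It carries 0.39 e on C4 at the reactant end of the path, then 0.19 e on C4 at the transition state.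

B: How far has each breaking bond travelled?

A: C7-C4 has covered 60% of the way to its product bond order, and C6-C4 has covered 56% of the way to its product bond order. The two breaking bonds have made 58% of their change in bond order on average. The blind forecast that the transition state would be central holds: the transition state is central.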